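Student: What happens when these two molecules react, how high is the barrier, and where along the way does the transition state lie?

Tutor: Let us start at the reactant end of the path and read the structures. The reaction as drawn is `CC1(C)CC(=O)[N-:5]/[N+:7]1=[CH:9]/C.C[N:8]=[CH2:2]>>CC1(C)CC(=O)[N:5]2[N:7]1[C@H:9](C)[N:8](C)[CH2:2]2`. One partner, `C/[CH:9]=[N+:7]1/[N-:5]C(=O)CC1(C)C`, is a five-membered ring of three carbons and two nitrogens. Two methyl groups share one ring carbon, and N7 stands next to that carbon. A carbonyl group stands next to N5. N5 carries a negative formal charge and N7 a positive one. Outside the ring, N7 is double-bonded to C9, and C9 bears a methyl group and one hydrogen. The other partner, `[CH2:2]=[N:8]C`, has a double bond between N8 and C2; N8 bears a methyl group, and C2 is a methylene end.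

Now compare the product, `CC1(C)CC(=O)[N:5]2[N:7]1[C@H:9](C)[N:8](C)[CH2:2]2`. C9 is bound to N8 there, and N5 is bound to C2, so two bonds form: C9-N8 and N5-C2. The atoms N5, N7, C9, N8 and C2 close a new ring. C9-N7 drops to a single bond. N8-C2 drops to a single bond. The product as drawn carries no formal charge on N5 or N7.

The step drawn here, read from left to right, is a 1,3-dipolar cycloaddition of an azomethine imine to an imine.

To follow this step along its path, we need a convention: unless the sentence names something else, read every energy as electronic energy at B3LYP-D3(BJ)/def2-SVP in the gas phase and every barrier as measured from the complex of the two partners. For the bonds, bond orders are Wiberg bond orders in the IAO basis and charges are IAO charges. The path has a single stage. The transition state is exo, with the methyl group on N8 pointing away from N7.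

Where does the transition state lie? 58% of the stretch of the path in which the bonds change lies before the transition state. At that place, look at the pairs C9 with N8 and N5 with C2. 58% into the stretch of the path in which the bonds change, the electronic energy at B3LYP-D3(BJ)/def2-SVP in the gas phase stands at 13.0 kcal/mol above the complex of the two partners; C9-N8 is 2.03 Å long (bond order 0.41), N5-C2 is 2.04 Å long (0.42). The transition state carries a barrier that comes to 13.0 kcal/mol in electronic energy above the complex of the two partners at B3LYP-D3(BJ)/def2-SVP in the gas phase. Beside it stands a barrier that comes to 13.8 kcal/mol in electronic energy above the complex of the two partners at ωB97M-V/def2-TZVP//B3LYP-D3(BJ)/def2-SVP in the gas phase.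

How far have C9-N8 and N5-C2 come at the transition state? The two forming bonds have made 42% of their change in bond order at the transition state, on average: by that measure (under 40% early, over 60% late) it is central; where it lies on the way, in per cent of the stretch, is another measure.

Further along the path, stay with the same four atoms: C9 and N8, N5 and C2. 96% into the stretch of the path in which the bonds change, the electronic energy at B3LYP-D3(BJ)/def2-SVP in the gas phase stands at 12.2 kcal/mol below the complex of the two partners; C9-N8 is 1.56 Å long (bond order 0.90), N5-C2 is 1.56 Å long (0.90). The point at 96% of that stretch is not the path's end: its energy stands 12.4 kcal/mol above the minimum at the product end of the path. The whole path comes to a reaction energy of -24.6 kcal/mol in electronic energy between the minima at the two ends of the path at B3LYP-D3(BJ)/def2-SVP in the gas phase.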